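`O=[S:7]1(=O)[CH2:3][CH:9]=[C:2](c2ccc(Br)cc2)[CH2:8]1`

In the five-membered ring of the reactant, sulfur S7 bears two oxygens and is bonded to two methylene carbons, C3 and C8. C3 is joined to the ring's alkene carbon C9, which bears one hydrogen. C8 is joined to the other alkene carbon, C2, and C2 also carries the para-bromophenyl group. The bromine stands on the aryl ring, away from all the reacting atoms. The reaction as drawn is `O=[S:7]1(=O)[CH2:3][CH:9]=[C:2](c2ccc(Br)cc2)[CH2:8]1>>O=[S:7]=O.Brc1ccc([C:2]([CH:9]=[CH2:3])=[CH2:8])cc1`.

The step drawn here, read from left to right, is a cheletropic loss of sulfur dioxide from a 3-sulfolene to a diene.

Read from the two sides, C3-S7 and C8-S7 break, and S7 leaves with its two oxygens. C3-C9 rises to a double bond and C2-C8 rises to a double bond, while C9-C2 drops to a single bond. The bromophenyl group thus stands on C2, an inner carbon of the diene, with the methylene end C8 as its neighbour.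

The saddle point of this step and the minima on both sides were optimised at B3LYP-D3(BJ)/def2-SVP in the gas phase; each of the other levels is a single-point energy on those geometries. What height does the geometry's own level give the saddle point? What does each of the other levels make of it, and what of the energy between the two sides? Barriers are counted from the reactant at its lowest located minimum; unless something else is named they are given in electronic energy, in the gas phase, at B3LYP-D3(BJ)/def2-SVP.

Taking the levels one at a time, going from B3LYP-D3(BJ)/def2-SVP to B3LYP/6-31G(d)//B3LYP-D3(BJ)/def2-SVP, in electronic energy in the gas phase, raises the barrier, counted from the reactant at its lowest located minimum, by 2.8 kcal/mol. The next level keeps the basis set of the geometry's own level, and going from B3LYP-D3(BJ)/def2-SVP to ωB97X-D/def2-SVP//B3LYP-D3(BJ)/def2-SVP, in electronic energy in the gas phase, raises the barrier, counted from the reactant at its lowest located minimum, by 8.7 kcal/mol. The remaining two levels share one basis set. For the first of them, going from B3LYP-D3(BJ)/def2-SVP to M06-2X/def2-TZVP//B3LYP-D3(BJ)/def2-SVP, in electronic energy in the gas phase, raises the barrier, counted from the reactant at its lowest located minimum, by 11.8 kcal/mol. For the second, going from B3LYP-D3(BJ)/def2-SVP to ωB97M-V/def2-TZVP//B3LYP-D3(BJ)/def2-SVP, in electronic energy in the gas phase, raises the barrier, counted from the reactant at its lowest located minimum, by 13.7 kcal/mol.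

Now the barriers themselves, in the same order. The calculation places the saddle point at a barrier of 20.0 kcal/mol in electronic energy above the reactant at its lowest located minimum at B3LYP-D3(BJ)/def2-SVP in the gas phase. Next in the sequence comes a barrier of 22.8 kcal/mol in electronic energy above the reactant at its lowest located minimum at B3LYP/6-31G(d)//B3LYP-D3(BJ)/def2-SVP in the gas phase. The third entry is a barrier of 28.7 kcal/mol in electronic energy above the reactant at its lowest located minimum at ωB97X-D/def2-SVP//B3LYP-D3(BJ)/def2-SVP in the gas phase. Then comes a barrier of 31.8 kcal/mol in electronic energy above the reactant at its lowest located minimum at M06-2X/def2-TZVP//B3LYP-D3(BJ)/def2-SVP in the gas phase. The sequence closes with a barrier of 33.7 kcal/mol in electronic energy above the reactant at its lowest located minimum at ωB97M-V/def2-TZVP//B3LYP-D3(BJ)/def2-SVP in the gas phase.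

Now the reaction energies, level by level in the same order. The calculation assigns the step a reaction energy in electronic energy between the separate, relaxed molecules of the two sides at B3LYP-D3(BJ)/def2-SVP in the gas phase that comes to 9.3 kcal/mol. Next comes a reaction energy in electronic energy between the separate, relaxed molecules of the two sides at B3LYP/6-31G(d)//B3LYP-D3(BJ)/def2-SVP in the gas phase that comes to 7.0 kcal/mol. The sequence continues with a reaction energy in electronic energy between the separate, relaxed molecules of the two sides at ωB97X-D/def2-SVP//B3LYP-D3(BJ)/def2-SVP in the gas phase that comes to 13.1 kcal/mol. Then comes a reaction energy in electronic energy between the separate, relaxed molecules of the two sides at M06-2X/def2-TZVP//B3LYP-D3(BJ)/def2-SVP in the gas phase that comes to 18.1 kcal/mol. The sequence closes with a reaction energy in electronic energy between the separate, relaxed molecules of the two sides at ωB97M-V/def2-TZVP//B3LYP-D3(BJ)/def2-SVP in the gas phase that comes to 18.2 kcal/mol.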